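Read as drawn, `CC/[N:9]=[C:2](\c1ccncc1)[N:1](C)[C:7](C)=O>>CC[N:9](/[C:2](c1ccncc1)=[N:1]/C)[C:7](C)=O` has an ethyl group on N9, a methyl group and an acetyl group on N1, and a pyridine ring on C2. The step drawn here, read from left to right, is a 1,3-shift of an acyl group between the two nitrogens of an amidine. In the reactant, C2 is double-bonded to N9 and single-bonded to N1. N1 has three neighbours, all of them carbon: C2, C7 and its methyl carbon. N9 has two neighbours, C2 and the methylene carbon of the ethyl group. C7 is the carbonyl carbon of the acetyl group, with a methyl group, a doubly bonded oxygen and a single bond to N1. The pyridine ring is joined to C2 through the ring carbon opposite the ring nitrogen. This ring has six members, five carbons and one nitrogen. In the step, C7-N1 breaks and the new bond C7-N9 forms, and C7 passes from N1 to N9. N1-C2 rises to a double bond, and C2-N9 drops to a single bond. In the product, N9 has three carbon neighbours, and N1 has two, C2 and its methyl carbon. The product is an isomer of the reactant, and neither structure bears a formal charge. The geometries are those optimised in the gas phase, and a solvent model enters by single-point energies on them; all barriers rest on electronic energies from B3LYP-D3(BJ)/def2-SVP; a barrier is counted from the reactant at its lowest located minimum. The barrier of this step is 30.6 kcal/mol in the gas phase, 29.6 kcal/mol in a conductor-like polarizable continuum model of toluene: the change of medium shifts the barrier by -1.0 kcal/mol. Taking the 86 counted steps of the class together, the shifts centre on a median of -1.1 kcal/mol, with eight of ten inside -2.0 kcal/mol to -0.4 kcal/mol; this step belongs to those counted and lies within that span. As for a further step of this class, the estimate of the barrier in the conductor-like model of toluene is the value in the gas phase less 1.1 kcal/mol, in most cases within 0.9 kcal/mol (so far does the span reach from its median); the margin is as wide as the shift scatters in the class and says nothing of a model's accuracy; at 0.9 kcal/mol the margin is over half of the median's 1.1 kcal/mol: the rule says which way the barrier shifts rather than how far. This step's barrier by the rule is 30.6 kcal/mol less 1.1 kcal/mol, which is 29.5 kcal/mol, beside 29.6 kcal/mol computed in the conductor-like model of toluene, so that 0.1 kcal/mol lies between the two, inside the margin; the barrier in the gas phase, left as it is, lies 1.0 kcal/mol from the value computed in the conductor-like model of toluene.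

How often such an estimate holds was counted on some computed cases of the class; for further cases it may hold less often.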